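The bonds to watch in `O=C[C@]1(c2ccccc2)C[C@@H:3]2[C:1](=O)[O:6][C@H:8]1[CH:2]=[CH:5]2>>O=[C:1]=[O:6].O=C[C@]1(c2ccccc2)C[CH:3]=[CH:5][CH:2]=[CH:8]1` are C3-C1 and C8-O6, and both of them have to break. The step drawn here, read from left to right, is a retro-Diels-Alder loss of carbon dioxide from the bicyclic adduct of a 2-pyrone and an alkene.

Start with the reactant. Its skeleton has two bridgehead carbons, C3 and C8, each carrying one hydrogen, and three two-atom bridges run between them. One bridge is the lactone unit: C1 is the carbonyl carbon and O6 the ring oxygen, with C1 bonded to C3 and O6 bonded to C8. The second bridge is the alkene, with C2 attached to C8, C5 attached to C3, and a double bond between C2 and C5. The third bridge is saturated: a methylene group attached to C3 and a quaternary carbon attached to C8. That quaternary carbon bears a phenyl group and a formyl group, and it stands directly next to C8. The methylene group next to C3 carries two hydrogens and nothing else.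

Now follow the electrons round the ring that holds the lactone unit and the alkene. Cutting C3-C1 and C8-O6 releases the lactone bridge as one unit, and C1 and O6 leave as carbon dioxide. In that molecule O6-C1 rises to a double bond. In the carbon skeleton, C3-C5 rises to a double bond, C2-C8 rises to a double bond, and C5-C2 drops to a single bond. Every bond that changes joins atoms that were already bonded in the reactant, and no new connection appears between separate atoms.

The organic product is `O=C[C@@]1(c2ccccc2)[CH:8]=[CH:2][CH:5]=[CH:3]C1`. Its ring has six members: the quaternary carbon, the methylene group and four alkene carbons, each with one hydrogen. The phenyl and formyl groups stay on the quaternary carbon, which keeps all four of its substituents, and neither group stands on a bond that breaks. In the product that carbon is attached to one end of the two conjugated double bonds, at C8, and the methylene group separates it from the other end, at C3. The reactant and both products carry no formal charge.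

At B3LYP-D3(BJ)/def2-SVP in the gas phase: electronic energies, counted from the minimum at the reactant end of the path; a bond's progress is the share made of its change in Wiberg bond order between the path's two ends. The step has a barrier of 31.8 kcal/mol and a reaction energy of -10.6 kcal/mol. The saddle point in numbers: C3-C1 1.77 Å (bond order 0.61) and C8-O6 2.20 Å (bond order 0.27). 53%: so far, on the mean, the two breaking bonds have come at the saddle point; over 246 steps of the class, computed alike, the median is 54%, and the middle eight tenths run from 53% to 55%: this step lies at the lower edge of that span, within a point of its end. These steps split at their median reaction energy, -9.5 kcal/mol: the more downhill half has its saddle points at a median of 54%, the other half at 54%: within a point of each other: in this class the two halves do not part; this step is of the more downhill half. Taken class by class, 167 classes computed alike: the classes' saddle points lie at a median of 26% in the third with the most downhill median reaction energies (-107.9 kcal/mol to -35.0 kcal/mol), 39% in the middle third, 51% in the third at the uphill end (-7.8 kcal/mol to +38.4 kcal/mol); this step's class, at -9.5 kcal/mol, belongs to the middle third; for related steps textbooks know this direction, the more downhill the earlier the saddle point, as the Hammond postulate. Over the steps of this step's class the bond in C3-C1's place is the further along at the saddle point in 0 of every 100, the one in C8-O6's place in 100; in 0 the two are level or no call can be made; in this step C8-O6 is the further along. In this step's class the bonds have come within one point of the class's median in eight of ten or more of the steps: so much to allow for on a next step of the class. This step's barrier is better taken from ωB97M-V/def2-TZVP, which on the same geometries gives 39.1 kcal/mol.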